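Start with the groups on the atoms that react in `C[c:1]1[n:7][n:4][n:8](-c2ccccc2Cl)[n:9]1>>C[C:1]#[N+:9][N-:8]c1ccccc1Cl.[N:7]#[N:4]`: a methyl group sits on C1, and an ortho-chlorophenyl group sits on N8. The step drawn here, read from left to right, is a loss of dinitrogen from a 2,5-disubstituted tetrazole to a nitrile imine.

What does the reactant look like, atom by atom? Its ring has five members, one carbon and four nitrogens. Walk round it from C1: C1 is bonded to N7, N7 to N4, N4 to N8, N8 to N9, and N9 back to C1. C1 is the only ring carbon, and it carries the methyl group. N8 is the one ring nitrogen with a substituent: it is bonded directly to a carbon of the benzene ring, and the chlorine stands on the neighbouring carbon of that benzene ring. N4, N7 and N9 carry no substituent at all, and the neighbours of N9 are the two substituted atoms, C1 and N8.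

Which bonds have to go? Two bonds break, C1-N7 and N8-N4. You can see from the drawing that these two cuts lift the pair N7 and N4 out of the ring as one unit, and that no bond forms between atoms that stood apart in the ring.

And what is new on the right? N7 and N4 are joined by a triple bond as dinitrogen. The ring is gone, and an open chain remains, with a triple bond drawn between C1 and N9, a positive charge on N9 and a negative charge on N8. C1 keeps its methyl group and N8 keeps its aryl group.

Electronic energies in the gas phase, barriers from the reactant at its lowest located minimum; both levels on geometries from B3LYP-D3(BJ)/def2-SVP. -2.4 kcal/mol: by so much this step's barrier moves from B3LYP-D3(BJ)/def2-SVP, 35.5 kcal/mol, to B3LYP-D3(BJ)/def2-TZVP, 33.1 kcal/mol. The 125 steps of its class computed alike show -3.5 kcal/mol in the median for that change, eight of ten between -3.8 kcal/mol and -3.2 kcal/mol: this step lies over the upper end of that span. The barrier at B3LYP-D3(BJ)/def2-SVP with the class's median added came within 0.3 kcal/mol of the barrier at B3LYP-D3(BJ)/def2-TZVP in eight of ten or more of these steps: allow for as much on a next step of the class. On this step itself 35.5 kcal/mol with the median added gives 32.0 kcal/mol, 1.1 kcal/mol from the 33.1 kcal/mol at B3LYP-D3(BJ)/def2-TZVP: outside that allowance.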